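Everything begins with a look at the drawing: `CCC[C@@H](C)[CH:3]=[O+:4][BH3-:8]>>CCC[C@@H](C)[CH2:3][O:4][BH2:8]`. The forecaster thought that the positive charge on O4 should make C3 strongly electrophilic.

What stands where? B8 is bonded to O4 and bears the negative charge, with three hydrogens on it, H8 among them. C3 is double-bonded to O4 and carries one hydrogen and a carbon chain. The carbon next to C3 bears a methyl group and a propyl chain. On the right side neither O4 nor B8 bears a formal charge, and C3 has two hydrogens. H8-C3 forms, B8-H8 breaks, and C3-O4 drops to a single bond.

As drawn, from left to right, this step is a hydride shift from boron to carbon in the Lewis adduct of a borane and a carbonyl compound.

How high should the barrier be? The forecaster pictured H8 travelling a short path across the arrangement of B8, O4 and C3. It reasoned that this passage would be geometrically demanding, with angles far from ideal. It expected the electrophilic C3 to hold the barrier down all the same. The forecaster expected the alkyl branch beside C3 to nudge the barrier up slightly. It judged that effect small because the migrating group was tiny.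

How long should the two partial bonds be at the saddle point? The forecaster expected B8-H8 to be stretched well beyond its normal length and still unbroken. It expected H8-C3 to be of similar length. It reasoned that the tight arrangement would make both partial bonds share H8 almost symmetrically.

Where on the path should the saddle point lie? The forecaster thought that a strongly exothermic step might favour an early saddle point. It reasoned that the geometric constraint would force H8 roughly midway. It judged the position central.

The calculation now takes up the same questions, and its energies need a convention: the level is ωB97M-V/def2-TZVP//B3LYP-D3(BJ)/def2-SVP in the gas phase and the energies are given in free energy (low modes after Grimme, 1 M), unless something else is named; a barrier is counted from the reactant at its lowest located minimum.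

How high is the climb? It comes out as a 13.3 kcal/mol barrier in free energy (low modes after Grimme, 1 M) above the reactant at its lowest located minimum at ωB97M-V/def2-TZVP//B3LYP-D3(BJ)/def2-SVP in the gas phase. The blind forecast of 11.0 kcal/mol for the barrier in free energy (low modes after Grimme, 1 M) above the reactant at its lowest located minimum at ωB97M-V/def2-TZVP//B3LYP-D3(BJ)/def2-SVP in the gas phase was 2.3 kcal/mol too low. For the overall change the calculation gives a -34.1 kcal/mol reaction energy in free energy (low modes after Grimme, 1 M) between the separate, relaxed molecules of the two sides at ωB97M-V/def2-TZVP//B3LYP-D3(BJ)/def2-SVP in the gas phase.

How do the distances stand, beginning with the new bond to carbon? The path ends with an H8-C3 distance of 1.11 Å at the product end of the path, and the optimised saddle structure has an H8-C3 distance of 2.11 Å at the transition state. The forecast of 1.40 Å for H8-C3 was 0.71 Å too short.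

And the bond to boron? The path opens with a B8-H8 distance of 1.22 Å at the reactant end of the path and comes to a B8-H8 distance of 1.24 Å at the transition state. The forecast of 1.38 Å for B8-H8 was 0.14 Å too long.

The remaining question goes by bond orders. By bond order is meant the Wiberg bond order in the IAO basis, by charge the IAO charge, at B3LYP-D3(BJ)/def2-SVP. At the saddle point the computed structure has H8-C3 with a bond order of 0.06 at the transition state and B8-H8 with a bond order of 0.88. Around O4 stand C3-O4 with a bond order of 1.54 and B8-O4 with a bond order of 0.54. H8-C3 has covered 3% of the way to its product bond order, and B8-H8 has covered 8% of the way to its product bond order. On average the two forming and breaking bonds stand at 6% of their change in bond order, with a synchronicity of 0.56 at the transition state. The path has a single stage. The blind forecast that the transition state would be central does not hold: this is an early transition state.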